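In `C[S@:3](=O)[O:5][CH2:6][C:9](c1ccc([N+](=O)[O-])cc1)=[CH2:8]>>C[S@@:3](=O)([CH2:8][C:9](c1ccc([N+](=O)[O-])cc1)=[CH2:6])=[O:5]`, the bond C8-S3 has to be made and the bond C6-O5 has to be broken. As drawn, from left to right, this step is a [2,3] rearrangement of an allyl sulfinate to an allyl sulfone. The reactant `[CH2:8]=[C:9]([CH2:6][O:5][S@:3](C)=O)c1ccc([N+](=O)[O-])cc1` is the sulfinate: S3 carries a methyl group, an unlabelled oxygen joined by a double bond, and O5, joined by a single bond. O5 links S3 to the methylene carbon C6, and C6 is joined to C9, the middle carbon of the allyl unit. C9 also carries a benzene ring, and a nitro group stands on that ring para to C9. The third allyl carbon, C8, is a terminal methylene that bears two hydrogens and is joined to C9 by a double bond. Three atoms, O5, C6 and C9, separate S3 from C8 in the drawn chain, and the new bond C8-S3 joins the two ends of that chain. With the loss of C6-O5, the bond C8-C9 drops to a single bond, while C9-C6 and O5-S3 each rise to a double bond. In the product `[CH2:6]=[C:9]([CH2:8][S:3](C)(=O)=[O:5])c1ccc([N+](=O)[O-])cc1`, S3 is the sulfone sulfur, bearing two oxygens by double bonds, the methyl group and C8, and C6 is the terminal methylene. At the saddle point the reacting atoms form a ring of five atoms. On geometries from B3LYP-D3(BJ)/def2-SVP throughout: electronic energies in the gas phase, with barriers from the reactant at its lowest located minimum. At B3LYP-D3(BJ)/def2-SVP this step's barrier is 36.1 kcal/mol, at ωB97M-V/def2-TZVP 35.4 kcal/mol: a move by -0.7 kcal/mol. Eight of ten of the 38 steps of its class computed alike show a move between -0.4 kcal/mol and +1.3 kcal/mol, with a median of +0.7 kcal/mol: this step lies under the lower end of that span. The class's median move, +0.7 kcal/mol, is smaller than the allowance, so it is the allowance that counts; what carries over to a next step computed alike is the barrier at B3LYP-D3(BJ)/def2-SVP plus the class's median, with an allowance of 1.1 kcal/mol, as an estimate of the barrier at ωB97M-V/def2-TZVP: it held in eight of ten or more of these steps. If nothing is added, this step's barrier at B3LYP-D3(BJ)/def2-SVP is 0.7 kcal/mol off the one at ωB97M-V/def2-TZVP; the class's median added gives a sum of 36.8 kcal/mol, 1.4 kcal/mol away: outside the allowance; here the barrier at B3LYP-D3(BJ)/def2-SVP taken as it is lies nearer than the sum. None of the 38 steps counted is this step.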